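In the six-membered ring of `O=c1o[cH:7][c:1](-c2ccccc2)[cH:2][cH:3]1`, C7 stands next to the ring oxygen, C1 carries the phenyl group, and C3 stands next to the carbonyl carbon. In `Cl[C:9]#[CH:8]`, C9 carries the chlorine and C8 carries a hydrogen. The whole step reads `O=c1o[cH:7][c:1](-c2ccccc2)[cH:2][cH:3]1.Cl[C:9]#[CH:8]>>O=C1O[C@H:7]2[C:1](c3ccccc3)=[CH:2][C@@H:3]1[CH:8]=[C:9]2Cl`.

The step drawn here, read from left to right, is a Diels-Alder reaction of a 2-pyrone with an alkyne.

Two bonds form, C3-C8 and C7-C9. In the drawn product, C1 and C2 are joined by a double bond, as are C8 and C9. The phenyl group remains on C1 and the chlorine remains on C9. The carbonyl carbon and the ring oxygen now form a bridge between C3 and C7.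

The forecaster reasoned that the ring would act as a diene running from C7 to C3. It expected both bonds to close in a single transition state, with one stage and no intermediate. The forecaster reasoned that C8 would be the small, richer carbon and that C3 would be the open end, and it mistook C3 for the poorer end, which in this pyrone is C7. It expected C3-C8 to lead, since the chlorine on C9 would have to come alongside the phenyl group on C1. The forecaster judged that the transition state would be central. The forecaster argued that an alkyne would be a poorer partner than an alkene, and it thought that the pyrone ring would have to give up stabilisation as it puckered.

What follows is electronic energy at B3LYP-D3(BJ)/def2-SVP in the gas phase wherever nothing else is named, with each barrier counted from the complex of the two partners. Bond orders are Wiberg bond orders in the IAO basis.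

Where on the path is the saddle point? The transition state lies at 37% of the stretch of the path in which the bonds change. The bonds to look at there are C3-C8 and C7-C9. 37% into the stretch of the path in which the bonds change, the electronic energy at B3LYP-D3(BJ)/def2-SVP in the gas phase stands at 24.4 kcal/mol above the complex of the two partners; C3-C8 is 2.35 Å long (bond order 0.28), C7-C9 is 2.18 Å long (0.34). The blind forecast that the transition state would be central does not hold: judged by how far the bond changes have come at the transition state, 31% on average (under 40% early, over 60% late), the transition state is early; the per cent of the stretch says where it lies on the way, which is another measure.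

How high is the climb? The calculation finds a 26.9 kcal/mol barrier in electronic energy above the complex of the two partners at ωB97M-V/def2-TZVP//B3LYP-D3(BJ)/def2-SVP in the gas phase. Beside it stands a 24.4 kcal/mol barrier in electronic energy above the complex of the two partners at B3LYP-D3(BJ)/def2-SVP in the gas phase. The blind forecast of 25.0 kcal/mol for the barrier in electronic energy above the complex of the two partners at B3LYP-D3(BJ)/def2-SVP in the gas phase was 0.6 kcal/mol too high, which counts as a hit.

How do the two new bonds run along the path? C3-C8 is half changed at 53% of the stretch of the path in which the bonds change, and C7-C9 is half changed at 46% of that stretch. The blind forecast that C3-C8 would change before C7-C9 along the path has the numbers leaning against it: they put C7-C9 ahead, though not by enough on every measure for a firm call.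

Does the path break into separate stages? On its form, the forecast that the path would run in one stage holds: along the path the bonds change in one stage.

What remains is the descent, and the atoms to follow are again C3 with C8 and C7 with C9. 96% into the stretch of the path in which the bonds change, the electronic energy at B3LYP-D3(BJ)/def2-SVP in the gas phase stands at 22.6 kcal/mol below the complex of the two partners; C3-C8 is 1.73 Å long (bond order 0.88), C7-C9 is 1.56 Å long (0.95).

At 96% of that stretch the path is not yet at its end: the energy there lies 15.9 kcal/mol above the minimum at the product end of the path. The step as a whole comes out with a reaction energy of -38.5 kcal/mol in electronic energy between the minima at the two ends of the path at B3LYP-D3(BJ)/def2-SVP in the gas phase.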